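In `C/[N:2]=[CH:9]/N`, N2 carries a methyl group, C9 carries an amino group and a hydrogen, and a double bond joins those two atoms. In `N[NH:1][CH:7]=O`, N1 carries an amino group and a hydrogen, and beside it stands C7, the carbon of a formyl group. The product is drawn as `C[N:2]([C@H:9](N)[CH:7]=O)[NH:1]N`. Read across the drawing and the formyl group has left N1 and stands on C9, while N1 is now attached to N2. C9-C7 forms. N2-N1 forms. N1-C7 breaks. C9-N2 drops to a single bond. The methyl group stays on N2 and the amino group stays on C9. The product holds a chain of three nitrogens in a row, and C9 now carries four different groups.

All of this happens in one step, with the reacting atoms N1, N2, C9 and C7 forming a ring of four atoms at the saddle point. That saddle point and the minima on both sides were optimised at B3LYP-D3(BJ)/def2-SVP. Anyone planning around this swap wants two answers. How high is the barrier? And what does each other level say for those same structures?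

What follows is electronic energy at B3LYP-D3(BJ)/def2-SVP in the gas phase wherever nothing else is named, with each barrier counted from the separated molecules. The calculation finds a 79.8 kcal/mol barrier in electronic energy above the separated molecules at B3LYP-D3(BJ)/def2-SVP in the gas phase for this swap.

Now the single points on those geometries, starting with the same basis set. The first brings an 86.4 kcal/mol barrier in electronic energy above the separated molecules at B3LYP/def2-SVP//B3LYP-D3(BJ)/def2-SVP in the gas phase. Next in line comes an 89.8 kcal/mol barrier in electronic energy above the separated molecules at M06-2X/def2-TZVP//B3LYP-D3(BJ)/def2-SVP in the gas phase. The last level on the list brings an 88.0 kcal/mol barrier in electronic energy above the separated molecules at ωB97M-V/def2-TZVP//B3LYP-D3(BJ)/def2-SVP in the gas phase.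

How does each of these stand against the level that produced the structures? Take them in the same order. For the first single point, in electronic energy in the gas phase, the change from B3LYP-D3(BJ)/def2-SVP to B3LYP/def2-SVP//B3LYP-D3(BJ)/def2-SVP raises the barrier, counted from the separated molecules, by 6.5 kcal/mol. For the second, in electronic energy in the gas phase, the change from B3LYP-D3(BJ)/def2-SVP to M06-2X/def2-TZVP//B3LYP-D3(BJ)/def2-SVP raises the barrier, counted from the separated molecules, by 10.0 kcal/mol. And for the third, in electronic energy in the gas phase, the change from B3LYP-D3(BJ)/def2-SVP to ωB97M-V/def2-TZVP//B3LYP-D3(BJ)/def2-SVP raises the barrier, counted from the separated molecules, by 8.1 kcal/mol.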